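I start from the bonds, and I read them off `Clc1ccc(/[CH:3]=[S+:5]/[O-:8])cc1.C1CC1[C:6]#[CH:7]>>Clc1ccc([C@@H:3]2[S:5][O:8][CH:7]=[C:6]2C2CC2)cc1`. Two bonds form: C3-C6 and O8-C7. The drawing shows no pair of atoms coming apart. The left side holds two molecules, and the right side holds one. C3 carries the chlorophenyl ring and is double-bonded to S5. C3-S5 drops to a single bond. S5 carries O8, with a formal positive charge on S5 and a formal negative charge on O8. C6 and C7 are the two alkyne carbons. C6 carries the cyclopropyl group, and C7 keeps its hydrogen. C6-C7 is drawn triple on the left and double on the right. Now I walk round the new ring: C3, S5, O8, C7, C6, and back to C3. That makes a five-membered ring.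

The step drawn here, read from left to right, is a 1,3-dipolar cycloaddition of a sulfine (a thiocarbonyl oxide) to an alkyne.

Now the word barrier. I have one saddle point, and I can quote its height as several numbers. How high is it? What becomes of that height when I hold the geometries still and change the method? What does a continuum solvent do to it? Where does the step lead?

I fix my convention now: unless something else is named, an energy here is an electronic energy at ωB97M-V/def2-TZVP on geometries from B3LYP-D3(BJ)/def2-SVP in the gas phase, and a barrier is counted from the separated molecules. My reference number is a barrier of 20.0 kcal/mol in electronic energy above the separated molecules at ωB97M-V/def2-TZVP//B3LYP-D3(BJ)/def2-SVP in the gas phase.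

Next I hold the structures still and change only the method. With the saddle point and the minima on both sides kept as optimised at B3LYP-D3(BJ)/def2-SVP, the barrier in electronic energy above the separated molecules in the gas phase comes to 10.1 kcal/mol at B3LYP-D3(BJ)/def2-SVP, 19.4 kcal/mol at B3LYP/6-31G(d), 15.0 kcal/mol at M06-2X/6-311+G(d,p), 21.0 kcal/mol at M06-2X/def2-TZVP and 20.0 kcal/mol at ωB97M-V/def2-TZVP. That is five numbers for one saddle point. Now I take the shifts one at a time, each against the method that made the geometries. To begin, set against B3LYP-D3(BJ)/def2-SVP, B3LYP/6-31G(d)//B3LYP-D3(BJ)/def2-SVP raises the barrier, counted from the separated molecules, by 9.3 kcal/mol, both in electronic energy in the gas phase. Moving on, set against B3LYP-D3(BJ)/def2-SVP, M06-2X/6-311+G(d,p)//B3LYP-D3(BJ)/def2-SVP raises the barrier, counted from the separated molecules, by 4.9 kcal/mol, both in electronic energy in the gas phase. Third of the three, set against B3LYP-D3(BJ)/def2-SVP, M06-2X/def2-TZVP//B3LYP-D3(BJ)/def2-SVP raises the barrier, counted from the separated molecules, by 10.9 kcal/mol, both in electronic energy in the gas phase.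

Solvent comes last. I take one solvent at a time, with two continuum models for each. Starting with one solvent, going from the gas phase to a conductor-like polarizable continuum model of acetonitrile at B3LYP-D3(BJ)/def2-SVP, in electronic energy, raises the barrier, counted from the separated molecules, by 3.3 kcal/mol. With its second model, going from the gas phase to the SMD (solvation model based on density) continuum model of acetonitrile at B3LYP-D3(BJ)/def2-SVP, in electronic energy, raises the barrier, counted from the separated molecules, by 3.2 kcal/mol. Turning to the other solvent, going from the gas phase to a conductor-like polarizable continuum model of toluene at B3LYP-D3(BJ)/def2-SVP, in electronic energy, raises the barrier, counted from the separated molecules, by 1.8 kcal/mol. With its second model, going from the gas phase to the SMD (solvation model based on density) continuum model of toluene at B3LYP-D3(BJ)/def2-SVP, in electronic energy, raises the barrier, counted from the separated molecules, by 2.1 kcal/mol.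

One question is left, and that is where the step leads. I get a reaction energy in electronic energy between the minima at the two ends of the path at B3LYP-D3(BJ)/def2-SVP in the gas phase that comes to -53.7 kcal/mol. I end on a reaction energy in electronic energy between the minima at the two ends of the path at ωB97M-V/def2-TZVP//B3LYP-D3(BJ)/def2-SVP in the gas phase that comes to -46.4 kcal/mol.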